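`C[C:4](C)=[N+:5]=[N-:3].COC(=O)C[C:9](C)=[CH2:8]`

How far does the barrier of this ring closure move when the group on C9 is changed from (methoxycarbonyl)methyl to propyl? The (methoxycarbonyl)methyl member is drawn as `C[C:4](C)=[N+:5]=[N-:3].COC(=O)C[C:9](C)=[CH2:8]>>COC(=O)C[C@:9]1(C)[C:4](C)(C)[N:5]=[N:3][CH2:8]1`, and the propyl member as `C[C:4](C)=[N+:5]=[N-:3].CCC[C:9](C)=[CH2:8]>>CCC[C@@:9]1(C)[C:4](C)(C)[N:5]=[N:3][CH2:8]1`. In both, the same diazo molecule meets an alkene whose carbon C9 carries a methyl group and the varied group, while its carbon C8 is a bare methylene. Two bonds form, C4-C9 and N3-C8, and the product holds a ring of five atoms: C4, N5, N3, C8 and C9. C9-C8 and C4-N5 each drop to a single bond. The varied group sits directly on C9, an atom that gains a bond, and C8 is its neighbour. In the (methoxycarbonyl)methyl member a methylene links the ester group to C9; in the propyl member an unbranched chain of three carbons stands there. Nothing else differs between the two structures.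

What does this one change do to the barrier? Does it touch the bond forming at C9, the bond forming at C8, or both? And where does each member end up in energy? What follows is electronic energy at ωB97M-V/def2-TZVP on geometries from B3LYP-D3(BJ)/def2-SVP in the gas phase, with each barrier counted from the separated molecules, wherever nothing else is named. For the barrier itself, going from the (methoxycarbonyl)methyl member to the propyl member raises the barrier in electronic energy above the separated molecules at ωB97M-V/def2-TZVP//B3LYP-D3(BJ)/def2-SVP in the gas phase by 1.3 kcal/mol, from 16.3 kcal/mol to 17.6 kcal/mol.

The two transition states come next, each with the reacting atoms in a ring of five atoms. The charges are IAO charges and the bond orders are of Wiberg's kind, in the IAO basis, at B3LYP-D3(BJ)/def2-SVP. The varied group stands on C9. The next bond to ask about is C4-C9, and then N3-C8, at the neighbouring alkene carbon. Has either of these two bonds come further than the other in either member? In the calculation, at the transition state of the (methoxycarbonyl)methyl member, N3-C8 and C4-C9 are about equally far along, and N3-C8 and C4-C9 are about equally far along at the transition state of the propyl member. Where on the path do the two saddle points lie? The transition state is early in both members. What of the lengths of these bonds and the charges on the four atoms that they join? Side by side, the two members are about the same in the C4-C9 distance, the N3-C8 distance, the charge on C4, the charge on N3, the charge on C9 and the charge on C8, all at the transition state.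

The step ends in the closed ring, with N5 and N3 joined by a double bond. For the two products, the reaction energy in electronic energy between the separate, relaxed molecules of the two sides at ωB97M-V/def2-TZVP//B3LYP-D3(BJ)/def2-SVP in the gas phase for the (methoxycarbonyl)methyl member, -39.5 kcal/mol, and that for the propyl member, -38.9 kcal/mol, are about the same. For a second view of the two barriers, the barrier in electronic energy above the separated molecules at B3LYP-D3(BJ)/def2-SVP in the gas phase for the propyl member, 14.2 kcal/mol, is higher than that for the (methoxycarbonyl)methyl member, 12.5 kcal/mol.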